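`CC(=O)[N-:7][N+:8](C)=[CH2:4].Clc1ccc([C:9]#[CH:5])cc1`

Notes to self on one saddle point and its many barriers. C4-C5 and N7-C9 are the bonds to make in `CC(=O)[N-:7][N+:8](C)=[CH2:4].Clc1ccc([C:9]#[CH:5])cc1>>CC(=O)[N:7]1[N:8](C)[CH2:4][CH:5]=[C:9]1c1ccc(Cl)cc1`. C4-C5 forms between the methylene carbon and the terminal alkyne carbon. N7-C9 forms between the negatively charged nitrogen and the alkyne carbon carrying the chlorophenyl ring. C4-N8 drops to a single bond, and C5-C9 is drawn triple on the left and double on the right. The acetyl group stays on N7 and the methyl group stays on N8. The product as drawn carries a five-membered ring with two neighbouring nitrogens.

As drawn, from left to right, this step is a 1,3-dipolar cycloaddition of an azomethine imine to an alkyne.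

How high is the barrier of this step? To which kind of energy does that height belong, and from where is it counted? One saddle point carries several correct numbers, and I want them side by side for later.

The convention for these notes: energies are given in electronic energy at ωB97M-V/def2-TZVP//B3LYP-D3(BJ)/def2-SVP in the gas phase and a barrier is counted from the separated molecules, unless something else is named. The plain starting number is a barrier that comes to 9.6 kcal/mol above the separated molecules, in electronic energy at ωB97M-V/def2-TZVP//B3LYP-D3(BJ)/def2-SVP in the gas phase.

Now I walk through the kinds of energy, one term at a time. The next rung is a barrier that comes to 10.3 kcal/mol above the separated molecules, in electronic energy with zero-point energy at ωB97M-V/def2-TZVP//B3LYP-D3(BJ)/def2-SVP in the gas phase. Enthalpy comes next, with a barrier that comes to 10.0 kcal/mol above the separated molecules, in enthalpy at ωB97M-V/def2-TZVP//B3LYP-D3(BJ)/def2-SVP in the gas phase.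

The free energy of activation is the free energy difference between the saddle point and the chosen starting state, the quantity that enters a rate expression. The harmonic treatment brings a barrier that comes to 22.6 kcal/mol above the separated molecules, in free energy (harmonic, 1 atm) at ωB97M-V/def2-TZVP//B3LYP-D3(BJ)/def2-SVP in the gas phase. Handling the low modes separately brings a barrier that comes to 23.7 kcal/mol above the separated molecules, in free energy (low modes after Grimme, 1 atm) at ωB97M-V/def2-TZVP//B3LYP-D3(BJ)/def2-SVP in the gas phase.

The standard state is the last switch. For the harmonic treatment the calculation has a barrier that comes to 20.7 kcal/mol above the separated molecules, in free energy (harmonic, 1 M) at ωB97M-V/def2-TZVP//B3LYP-D3(BJ)/def2-SVP in the gas phase. With the low modes handled separately, the entry is a barrier that comes to 21.8 kcal/mol above the separated molecules, in free energy (low modes after Grimme, 1 M) at ωB97M-V/def2-TZVP//B3LYP-D3(BJ)/def2-SVP in the gas phase.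

All of that counts from the separated molecules. From the second starting point, the saddle point has a barrier that comes to 17.2 kcal/mol above the complex of the two partners, in electronic energy at ωB97M-V/def2-TZVP//B3LYP-D3(BJ)/def2-SVP in the gas phase. The free-energy entry to keep beside it is a barrier that comes to 18.2 kcal/mol above the complex of the two partners, in free energy (low modes after Grimme, 1 M) at ωB97M-V/def2-TZVP//B3LYP-D3(BJ)/def2-SVP in the gas phase.

How far apart do the two zeros lie? Counted from the complex of the two partners the barrier in electronic energy at B3LYP-D3(BJ)/def2-SVP in the gas phase is 10.2 kcal/mol higher than counted from the separated molecules. One caution: in a basis of this size each partner borrows the other's basis functions once the two are close, which lowers the complex and the transition state by a few kcal/mol against the separated molecules (basis-set superposition).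

Where does the step lead? The product end brings a reaction energy that comes to -50.8 kcal/mol between the minima at the two ends of the path, in electronic energy at ωB97M-V/def2-TZVP//B3LYP-D3(BJ)/def2-SVP in the gas phase. The same two minima show a reaction energy that comes to -49.1 kcal/mol between the minima at the two ends of the path, in electronic energy at B3LYP-D3(BJ)/def2-SVP in the gas phase.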